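Put yourself in the forecaster's seat for a moment. What could it see? It had the structures, the bonds that change, the level and the medium. What could it not see? Any number from the calculation. You start from the same place, so here is the step as drawn: `Cc1cccc[n:8]1.C[CH2:1][Cl:6]>>Cc1cccc[n+:8]1[CH2:1]C.[Cl-:6]`.

The step drawn here, read from left to right, is a Menshutkin-type alkylation of an azine at nitrogen by an alkyl halide.

Partner A is `Cc1cccc[n:8]1`, which bears N8, and partner B is `C[CH2:1][Cl:6]`, which bears C1 and Cl6. Partner A is a six-membered ring with one nitrogen, and a methyl group is attached to a ring carbon next to that nitrogen. In partner B, C1 carries Cl6 and a methyl group. Two bonds change: N8-C1 forms and C1-Cl6 breaks. The left side of the drawing is neutral, while the right side has a positive charge on N8 and a chloride anion.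

How high should the climb be? The forecaster reasoned that the methyl group would help N8 slightly by raising its electron density. It expected the same group to stand right beside the attacking lone pair and to impede the approach to C1. On the carbon side, the ethyl group should slow backside attack a little, and chloride should be a moderate leaving group. The forecaster reasoned that the polar continuum should favour the transition state over the neutral complex. It judged that the barrier would be the usual one for alkylating such a ring nitrogen with a primary chloride.

And the geometry? The forecaster pictured C1-Cl6 stretched considerably from its normal length. It expected N8-C1 to remain well beyond a normal single bond. The forecaster reasoned that an ion pair stabilised by the medium would put the transition state in a central position.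

Now let's open the calculation, beginning with the path itself. The path runs in one stage. At the top stands a saddle point with a single imaginary frequency of 421i cm-1. How is that motion shared out? N8-C1 makes up 48% of the stretching of the two forming and breaking bonds in the imaginary mode, and C1-Cl6 makes up 52% of the stretching of the two forming and breaking bonds in the imaginary mode.

Take the breaking bond next, and watch it stretch. The computed path has C1-Cl6 at 1.84 Å at the reactant end of the path and C1-Cl6 at 2.35 Å at the transition state. The forecast of 2.35 Å for C1-Cl6 came out exactly right, which counts as a hit.

What about the forming bond? Its end point comes out as N8-C1 at 1.49 Å at the product end of the path, and the optimised structure at the top has N8-C1 at 2.24 Å at the transition state. The forecast of 2.05 Å for N8-C1 came out 0.19 Å too short.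

You have the geometry, so turn to the energies. Unless something else is named, an energy here is an electronic energy with zero-point energy at B3LYP-D3(BJ)/def2-TZVP on geometries from B3LYP-D3(BJ)/ma-def2-SVP (with p functions on hydrogen) in a conductor-like polarizable continuum model of acetonitrile, and a barrier is counted from the complex of the two partners; the geometries were optimised in that medium too. Where does the step end up? The two ends of the path are separated by a -12.1 kcal/mol reaction energy in electronic energy with zero-point energy between the minima at the two ends of the path at B3LYP-D3(BJ)/def2-TZVP//B3LYP-D3(BJ)/ma-def2-SVP (with p functions on hydrogen) in a conductor-like polarizable continuum model of acetonitrile.

And the climb itself? The computed value is a barrier of 18.0 kcal/mol in electronic energy with zero-point energy above the complex of the two partners at B3LYP-D3(BJ)/def2-TZVP//B3LYP-D3(BJ)/ma-def2-SVP (with p functions on hydrogen) in a conductor-like polarizable continuum model of acetonitrile. The blind forecast of 24.0 kcal/mol for the barrier in electronic energy with zero-point energy above the complex of the two partners at B3LYP-D3(BJ)/def2-TZVP//B3LYP-D3(BJ)/ma-def2-SVP (with p functions on hydrogen) in a conductor-like polarizable continuum model of acetonitrile came out 6.0 kcal/mol too high.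

One question remains: what does the transition state look like? For that you need the electrons. Bond orders are Wiberg bond orders in the IAO basis and charges are IAO charges, at B3LYP-D3(BJ)/ma-def2-SVP (with p functions on hydrogen). Follow the leaving atom, which goes from Cl6 with a charge of -0.20 e at the reactant end of the path to Cl6 with a charge of -0.65 e at the transition state. Now look at the two molecules as wholes. Partner A has given up 0.22 e of charge at the transition state, and partner B has taken up 0.22 e of charge at the transition state.

How far have the two bonds come? The structure at the top has N8-C1 with a bond order of 0.29 at the transition state and C1-Cl6 with a bond order of 0.46. Measured as progress, N8-C1 stands at 31% of its change in bond order, and C1-Cl6 stands at 51% of its change in bond order. C1-Cl6 is further along than N8-C1 at the transition state. The two forming and breaking bonds have made 41% of their change in bond order on average at the transition state, and the two bonds show a synchronicity of 0.75 at the transition state.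

So what of its position along the path? The blind forecast that the transition state would be central holds: the transition state is central.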